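What sits on the reacting atoms? In `COC(=O)[CH:9]=[N+:1]=[N-:4].C[C:5]([N+](=O)[O-])=[CH2:3]>>COC(=O)[C@@H:9]1[N:1]=[N:4][C@@:5](C)([N+](=O)[O-])[CH2:3]1`, C9 carries one hydrogen and the ester group, and a double bond joins it to N1. N1 bears the formal positive charge, and N4, the end of the three-atom chain, bears the formal negative one. In the partner, C5 carries a methyl group and the nitro group, and a double bond joins it to C3, the methylene end. Both groups of this partner stand on C5, and C3 carries only its two hydrogens.

Which atoms become neighbours? The product answers this as drawn. C9-C3 forms, a new carbon-carbon bond between the ester-bearing carbon and the methylene end. N4-C5 forms, a new carbon-nitrogen bond between the end of the chain and the nitro-bearing carbon. Two bonds form, and the ring of the product runs through C9, N1, N4, C5 and C3. C9 and C5 remain unbonded, linked through C3 on one side and through N1 and N4 on the other.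

What becomes of the double bonds? C9-N1 drops to a single bond. C3-C5 drops to a single bond. The product carries no formal charge on N1 or N4, and a double bond is drawn between them. C5 now has four substituents and no hydrogen: the methyl group, the nitro group, N4 and C3. C9 keeps its hydrogen and its ester group and is a stereocentre as drawn, as is C5.

What does the saddle point look like? All of this belongs to one step. At its saddle point the reacting atoms form a ring of five atoms, and the ester carbonyl group is s-trans to the reacting C9-N1 double bond.

How high is the barrier to that saddle point?

Each number in a solvent rests on single points at the gas-phase geometries, in electronic energy at B3LYP-D3(BJ)/def2-SVP, and is set against the gas phase; the barrier is counted from the complex of the two partners; up to 0.5 kcal/mol counts as about the same. For this step the calculation gives a barrier of 16.5 kcal/mol in the gas phase. In the conductor-like model acetonitrile lowers the barrier by 1.6 kcal/mol and toluene lowers it by 0.8 kcal/mol. In SMD acetonitrile lowers the barrier by 1.7 kcal/mol and toluene lowers it by 0.8 kcal/mol. The conductor-like model and SMD lie within 0.5 kcal/mol of each other in the barrier, for each solvent.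

Charges are IAO charges. The labelled atoms are C9 with its ester group, the chain atoms N1 and N4, C5 with its methyl and nitro groups, and the methylene carbon C3: C9-C3 forms, N4-C5 forms, C9-N1 drops to a single bond, C3-C5 drops to a single bond, and N1-N4 is drawn double on both sides. Signs aside, the labelled atoms bear 0.32 e less charge at the transition state than at the reactant end of the path. In every 100 steps computed alike whose labelled atoms bear over 0.10 e less charge, signs aside, at the transition state, acetonitrile in the conductor-like model lowers the barrier in 31, raises it in 32 and leaves it about the same in 37: this step belongs to the 31 with the lower barrier; in SMD acetonitrile lowers this step's barrier.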